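The bonds that have to be made and broken are those of the reaction as drawn: `C[B:2](C)[C@H:9]1[CH:6]=[CH:5][CH:4]=[C:8]1c1c(F)c(F)c(F)c(F)c1F>>C[B:2](C)[C@@H:6]1[CH:9]=[C:8](c2c(F)c(F)c(F)c(F)c2F)[CH:4]=[CH:5]1`. The step drawn here, read from left to right, is a [1,5]-sigmatropic shift of a boryl group around a cyclopentadiene ring. At boron, B2-C6 forms and B2-C9 breaks. Four ring bonds change in the same step: C9-C8 rises to a double bond, C5-C4 rises to a double bond, C6-C5 drops to a single bond, and C4-C8 drops to a single bond.

The reactant is a substituted cyclopentadiene, a five-membered ring of the carbons C4, C5, C6, C8 and C9. Its two ring double bonds are C6-C5 and C4-C8, and they are joined through the single bond C5-C4. C9 is the saturated ring carbon: it bears B2 and one hydrogen, and its two ring neighbours are C6 and C8. B2 is a three-coordinate boron atom that carries two methyl groups, and these two groups stay on it throughout the step. C8 bears a pentafluorophenyl group, a benzene ring with a fluorine atom on each of its five free positions, and C8 carries no hydrogen. C4, C5 and C6 bear one hydrogen each.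

In the product, C6 is the saturated ring carbon, bearing B2 and its one hydrogen. C9 keeps its hydrogen as a doubly bonded ring carbon, and the new ring double bonds are C9-C8 and C5-C4. The pentafluorophenyl group remains on C8.

Geometries from B3LYP-D3(BJ)/def2-SVP; on them electronic energies in the gas phase, barriers from the reactant at its lowest located minimum. This step's barrier reads 6.4 kcal/mol at B3LYP-D3(BJ)/def2-SVP and 6.8 kcal/mol at B3LYP-D3(BJ)/def2-TZVP, a move by +0.4 kcal/mol. Over 44 steps of the class, computed alike, that change has a median of +0.7 kcal/mol; its middle eight tenths run from +0.3 kcal/mol to +0.8 kcal/mol: this step lies inside that span. Add the class's median to a barrier at B3LYP-D3(BJ)/def2-SVP: in eight of ten or more of these steps the sum lay within 0.4 kcal/mol of the barrier at B3LYP-D3(BJ)/def2-TZVP; on a next step of the class allow for as much. For this step the sum is 7.1 kcal/mol and the barrier at B3LYP-D3(BJ)/def2-TZVP 6.8 kcal/mol: 0.3 kcal/mol apart, within the allowance; without the median added the miss is 0.4 kcal/mol; this step is itself among the 44 steps counted.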